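`[CH:3]#[N+:9][O-:5].CC[C:2](C(=O)OC)=[CH2:6]`

The ring in which the bonds change has five atoms at the saddle point: C3, N9 and O5 from one partner, C2 and C6 from the other. The step as drawn is `[CH:3]#[N+:9][O-:5].CC[C:2](C(=O)OC)=[CH2:6]>>CC[C@:2]1(C(=O)OC)[O:5][N:9]=[CH:3][CH2:6]1`. One partner, `[CH:3]#[N+:9][O-:5]`, is a nitrile oxide: a chain of three atoms in which C3 carries one hydrogen and a triple bond to N9, and N9, with a formal positive charge, is bonded to O5, with a formal negative charge. The other partner, `[CH2:6]=[C:2](CC)C(=O)OC`, is an alkene whose C2 carries an ethyl group and a methyl ester group and whose C6 is a methylene end. The two ends of the chain, C3 and O5, are the atoms that meet the alkene, and N9 in the middle gains no new neighbour. The drawn product, `CC[C@@:2]1(C(=O)OC)[CH2:6][CH:3]=[N:9][O:5]1`, gives the orientation: C3 is bonded to the methylene carbon C6, and O5 to the substituted carbon C2. Two bonds form in this step, C3-C6 and O5-C2. The alkene's double bond C6-C2 drops to a single bond. C3-N9, a triple bond in the nitrile oxide, is a double bond in the product. N9-O5 is drawn as a single bond on both sides. The formal charges on N9 and O5 are gone in the product, which is drawn neutral. Its ring runs C2, O5, N9, C3, C6 and back to C2, an isoxazoline of five ring atoms with the oxygen and the nitrogen side by side. C2 ends with four different neighbours: the ethyl group, the ester carbon, O5 and C6. The bonds of the ethyl and ester groups stand outside the list of bonds that change.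

No structure was relaxed in a solvent: each number there rests on single points at the gas-phase geometries and is set against the gas phase; energies are electronic, at B3LYP-D3(BJ)/def2-SVP, the barrier counted from the complex of the two partners; 0.5 kcal/mol or less counts as about the same. For this ring closure the calculation finds a barrier of 12.1 kcal/mol in the gas phase. For acetonitrile, the conductor-like model lowers the barrier by 0.2 kcal/mol; SMD lowers it by 0.5 kcal/mol: both count as about the same as in the gas phase. For toluene, the conductor-like model leaves the barrier unchanged to the tenth of a kcal/mol; SMD lowers it by 0.2 kcal/mol: both count as about the same as in the gas phase. In the conductor-like model the barrier comes out about the same in acetonitrile and in toluene: 0.2 kcal/mol apart. Charges are IAO charges. The labelled atoms are C3, N9 and O5 of the nitrile oxide and C2 and C6 of the alkene; at them C3-C6 and O5-C2 form, C6-C2 drops to a single bond, C3-N9 goes from a triple to a double bond, and N9-O5 is drawn single on both sides. At the transition state the labelled atoms bear 0.21 e less charge, signs aside, than at the reactant end of the path. Of every 100 steps computed alike whose labelled atoms bear over 0.10 e less charge, signs aside, at the transition state, acetonitrile in the conductor-like model lowers the barrier in 31, leaves it about the same in 36 and raises it in 33: this step is one of the 36 with about the same barrier; in SMD acetonitrile leaves this step's barrier about the same.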